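`N#Cc1cccc([C@@H:5]([CH:8]=[CH2:3])[S:4][C:1]#[N:2])c1`

C5 carries a hydrogen, a benzene ring with a cyano group in the meta position, a vinyl group made up of C8 and C3, and the sulfur S4. S4 is bonded to C1, and C1 is joined to N2 by a triple bond. N2 and C3 are the two ends of the chain that runs through C1, S4, C5 and C8.

What do the two sides of the step show? The reaction as drawn is `N#Cc1cccc([C@@H:5]([CH:8]=[CH2:3])[S:4][C:1]#[N:2])c1>>N#Cc1cccc(/[CH:5]=[CH:8]\[CH2:3][N:2]=[C:1]=[S:4])c1`. Comparing the sides, N2-C3 forms and S4-C5 breaks. C1-S4 rises to a double bond, and so does C5-C8, while C8-C3 drops to a single bond. N2-C1 is drawn triple on the left and double on the right. The step drawn here, read from left to right, is a [3,3]-sigmatropic rearrangement of an allylic cyanate or thiocyanate to an isocyanate or isothiocyanate.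

Where do the structures of the path come from? The saddle point and the minima on both sides were optimised at B3LYP-D3(BJ)/def2-SVP in the gas phase. At the saddle point the reacting atoms form a ring of six atoms: N2, C1, S4, C5, C8 and C3. Every other level in this account is a single point on those geometries. Three questions stay open: how high the barrier is at the level of the geometry, what the reaction energy comes to there, and what each other level gives.

Barriers are counted from the reactant at its lowest located minimum; unless something else is named they are given in electronic energy, in the gas phase, at B3LYP-D3(BJ)/def2-SVP. For the first question, the calculation arrives at a 15.5 kcal/mol barrier above the reactant at its lowest located minimum, in electronic energy at B3LYP-D3(BJ)/def2-SVP in the gas phase. The second is answered by a reaction energy between the reactant and the product, each at its lowest located minimum, in electronic energy at B3LYP-D3(BJ)/def2-SVP in the gas phase that comes to -15.0 kcal/mol.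

What happens when the dispersion term is left out of the geometry's own level? On those geometries the calculation then yields a 16.9 kcal/mol barrier above the reactant at its lowest located minimum, in electronic energy at B3LYP/def2-SVP//B3LYP-D3(BJ)/def2-SVP in the gas phase. For the two minima it has a reaction energy between the reactant and the product, each at its lowest located minimum, in electronic energy at B3LYP/def2-SVP//B3LYP-D3(BJ)/def2-SVP in the gas phase that comes to -14.8 kcal/mol. At B3LYP-D3(BJ)/def2-SVP, in electronic energy, the D3(BJ) dispersion term lowers the barrier, counted from the reactant at its lowest located minimum, by 1.4 kcal/mol.

What comes with another functional and another basis set, both changed at once? With M06-2X/6-311+G(d,p) as the next level, the saddle point stands at a 24.2 kcal/mol barrier above the reactant at its lowest located minimum, in electronic energy at M06-2X/6-311+G(d,p)//B3LYP-D3(BJ)/def2-SVP in the gas phase. The two ends of the step are separated by a reaction energy between the reactant and the product, each at its lowest located minimum, in electronic energy at M06-2X/6-311+G(d,p)//B3LYP-D3(BJ)/def2-SVP in the gas phase that comes to -8.5 kcal/mol. Set against B3LYP-D3(BJ)/def2-SVP, M06-2X/6-311+G(d,p)//B3LYP-D3(BJ)/def2-SVP raises the barrier, counted from the reactant at its lowest located minimum, by 8.7 kcal/mol, both in electronic energy in the gas phase.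

One level remains, ωB97M-V/def2-TZVP, and what does it assign to this saddle point? On the same geometries it comes out with a 25.7 kcal/mol barrier above the reactant at its lowest located minimum, in electronic energy at ωB97M-V/def2-TZVP//B3LYP-D3(BJ)/def2-SVP in the gas phase. For the two minima the step has a reaction energy between the reactant and the product, each at its lowest located minimum, in electronic energy at ωB97M-V/def2-TZVP//B3LYP-D3(BJ)/def2-SVP in the gas phase that comes to -5.8 kcal/mol. Set against B3LYP-D3(BJ)/def2-SVP, ωB97M-V/def2-TZVP//B3LYP-D3(BJ)/def2-SVP raises the barrier, counted from the reactant at its lowest located minimum, by 10.2 kcal/mol, both in electronic energy in the gas phase.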